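I write both down and read them slowly: `CN(C)C(N)[C:8](N)=[O:2].[H][H]>>CN(C)C(N)[CH:8](N)[OH:2]`, and then `C#[C:3][C:7](N)=O.C/[CH:4]=[CH:6]\C>>C#[C:3][C@@H:4](C)[C@@H:6](C)[C:7](N)=O`. I call them the first reaction and the second reaction, in that order. I take the first reaction now.

What goes in? On one side stands an amide. Its carbonyl carbon is C8, its oxygen is O2, and C8 also carries an amino group. The carbon next to C8 bears an amino group of its own and a dimethylamino group. Those two nitrogen groups stay out of the drawn change. Beside the amide stands dihydrogen, with Ha bonded to Hb.

Now the changes, one at a time. Ha-Hb breaks. C8-Hb forms. O2-Ha forms. C8-O2 drops to a single bond. That makes two bonds formed, one broken and one reduced in order. I commit to that count and check it against the product. C8 now holds Hb, O2, its amino group and the neighbouring carbon, four single bonds in all. O2 is a hydroxyl oxygen carrying Ha. The amide group is gone. What stands at the end is a carbon with a hydroxyl group, an amino group and a hydrogen on it. That hydroxyl group was not there at the start. The carbon with the dimethylamino group is untouched. In the calculation each reaction is one step. At this transition state the reacting atoms C8, O2, Ha and Hb form a ring of four atoms.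

All barriers here stand at ωB97M-V/def2-TZVP on geometries from B3LYP-D3(BJ)/def2-SVP in the gas phase; each barrier is counted from the separated molecules. A frequency calculation at B3LYP-D3(BJ)/def2-SVP gives the zero-point and thermal terms; the temperature is 298.15 K. From electronic energy to free energy, the first reaction's barrier in kcal/mol reads 71.6 (electronic energy), 73.0 (zero-point energy added), 71.3 (enthalpy), 79.8 (free energy, harmonic, 1 atm), 78.0 (free energy, low modes after Grimme, 1 M).

Now the second reaction, read the same way. What goes in here is an alkyne that bears an amide group, and a butene. The alkyne carbon C3 is triple-bonded to a terminal carbon and joined directly to C7. C7 is the carbonyl carbon of the amide group. The butene has its double bond between C4 and C6, and each of these carbons carries a methyl group. The drawing places both methyl groups on the same side of that double bond.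

Next, the changes. C7-C3 breaks, and that is the single bond joining the alkyne to the amide group. C4-C3 forms. C6-C7 forms. C4-C6 drops to a single bond. Again I count two bonds formed, one broken and one reduced in order. The product is a chain: the alkyne ends at C3, C3 is bonded to C4, C4 to C6, and C6 to C7. The two butene carbons now stand between the alkyne and the amide group. The triple bond survives the change unaltered, and the amide group keeps its oxygen and its amino group. C4 and C6 each hold a hydrogen and a methyl group, and the drawing gives each of them a defined configuration. Those two stereocentres were not there at the start. At this transition state the reacting atoms C3, C4, C6 and C7 form a ring of four atoms.

The second reaction's barrier in kcal/mol: electronic energy 75.2; with zero-point energy 75.2; enthalpy 74.5; free energy (harmonic, 1 atm) 88.1; free energy (low modes after Grimme, 1 M) 86.4. From 1 atm to 1 M both free-energy barriers fall by 1.9 kcal/mol at 298.15 K (RT ln 24.46): in each reaction two molecules become one saddle point. Apart from the standard state, the last step moves the first reaction's barrier by +0.1 and the second's by +0.2 kcal/mol: the low modes' treatment after Grimme.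

Each drawing holds an amide group. In the first reaction the amide group itself is what changes. In the second reaction the amide group travels intact, and its carbonyl carbon trades one carbon neighbour for another. The bond that breaks in the first reaction joins two hydrogens. The bond that breaks in the second reaction joins two carbons. The drawings part in much else as well: nitrogen groups on the neighbouring carbon in one, an alkyne and methyl groups in the other. Checking the changing bonds in both drawings, I find that one or more of the bonds that form or break in the first reaction end at a hydrogen atom, in the second reaction none does; both start from two molecules and end as one; the two are paired because their electronic barriers lie within 5.0 kcal/mol, their heavy atoms within three, they share no molecule and are not of one class. The second reaction's barrier is the higher in both: by 3.6 kcal/mol in electronic energy and by 8.4 kcal/mol in free energy (low modes after Grimme, 1 M), a gap wider by 4.8 kcal/mol. Zero-point energy gives +1.4, the step to enthalpy -1.0, the step to free energy -5.1 and the last step -0.1 kcal/mol to the first reaction's barrier less the second's; a plus raises the first reaction's barrier against the second's. No other step moves the gap as far as the step to free energy does; among pairs of this kind (a hydrogen at the changing bonds in one reaction alone; both from two molecules to one) chosen as this one is, computed alike, in which one step leads at all, it is that step in 42 of every 100; what the step to free energy gives, zero-point energy takes back in part. Going from enthalpy to free energy (harmonic, 1 atm) moves the second reaction's barrier by +13.6 and the first reaction's by +8.5 kcal/mol: the second reaction's step is the higher by 5.1 kcal/mol. The first reaction's step from enthalpy to free energy (harmonic, 1 atm), +8.5 kcal/mol, by its parts: +8.4 from translation, +0.9 from rotation, -0.8 kcal/mol from vibrations. The second reaction: translation +10.8, rotation +5.8, vibrations -3.0 kcal/mol: together the step of +13.6 kcal/mol from enthalpy to free energy (harmonic, 1 atm). From the motion of whole molecules (translation and rotation) come 7.3 kcal/mol between the two steps, and 2.2 kcal/mol of that is taken back by the vibrations; the larger of the two differences comes from the motion of whole molecules in 82 of 100 pairs of this kind in which this step leads. In this pair the two zero-point steps stand the other way round; in 67 of 100 pairs of this kind the zero-point step is the lower where a hydrogen is among the atoms whose bonds form or break; this share is counted over all pairs of the kind, and asks only which zero-point step is the lower.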